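Start with the ring as drawn, `C[C:2]1=[CH:1][CH2:5][C:3](=[O:4])[C@@H:9]1C`: a five-membered ketone with one ring double bond. C3 carries the carbonyl oxygen O4. Its two ring neighbours differ: C5 is a methylene, with two hydrogens on it, while C9 bears a methyl group and one hydrogen. C9 is bonded to C2, which carries the second methyl group and has the double bond to C1. C1 has one hydrogen and links the ring back to C5. The other reactant, `C[C:2]1=[CH:1][CH2:5][C:3](=[O:4])[C@H:9]1C`, has the same connections and the opposite configuration at C9: it is the mirror image. The hand drawn is arbitrary, since either enantiomer can take either of the paths that follow.

What has to happen is the same on both sides. C5-C3 breaks, C9-C3 breaks, and C3 leaves with O4 as carbon monoxide. C5-C1 rises to a double bond, C2-C9 rises to a double bond, C3-O4 rises to a triple bond, and C1-C2 drops to a single bond. Written out for the first path, that is `C[C:2]1=[CH:1][CH2:5][C:3](=[O:4])[C@@H:9]1C>>C/[C:2]([CH:1]=[CH2:5])=[CH:9]/C.[C-:3]#[O+:4]`. The fork lies in the name of the alkene at C2-C9. The Z-alkene `[CH2:5]=[CH:1]/[C:2](C)=[CH:9]\C` has the C9 methyl group cis to C1. The E-alkene `[CH2:5]=[CH:1]/[C:2](C)=[CH:9]/C` has that methyl group cis to the methyl group on C2.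

The forecaster pictured both paths as a pericyclic loss of carbon monoxide differing only in how the C9 methyl group turns. It reasoned, mistakenly, that the E-alkene path would carry that methyl group inward, when that path in fact turns it outward. It reasoned that an inward methyl group would be pushed toward the hydrogen on C1 and should raise the barrier, but it had the wrong hydrogen: such a methyl group faces the inner hydrogen on C5. It thought, again mistakenly, that the Z-alkene path would turn the methyl group outward, when that path turns it inward, cis to C1. The forecaster judged that ending cis to the methyl group on C2 would be a mild cost. The forecaster expected that the Z-alkene path would have the lower barrier. The forecaster also guessed a figure for that gap.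

What follows is electronic energy at ωB97M-V/def2-TZVP on geometries from B3LYP-D3(BJ)/def2-SVP in the gas phase wherever nothing else is named, with each barrier counted from the reactant at its lowest located minimum. The blind forecast that the Z-alkene path would have the lower barrier does not hold: the barrier in electronic energy above the reactant at its lowest located minimum at ωB97M-V/def2-TZVP//B3LYP-D3(BJ)/def2-SVP in the gas phase on the E-alkene path, 55.9 kcal/mol, is lower than that on the Z-alkene path, 60.8 kcal/mol. On the size of the gap, the blind forecast of 2.5 kcal/mol for the gap by which the Z-alkene path would lie below the other, both barriers taken in electronic energy above the reactant at its lowest located minimum at ωB97M-V/def2-TZVP//B3LYP-D3(BJ)/def2-SVP in the gas phase, came out 7.4 kcal/mol too large.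

Now to each transition state, path by path. Bond orders are Wiberg bond orders in the IAO basis, at B3LYP-D3(BJ)/def2-SVP. The Z-alkene saddle point has lengths of 2.23 Å for C5-C3 and 2.08 Å for C9-C3 at the Z-alkene transition state. C5-C3 has made 64% of its change in bond order, and C9-C3 has made 56% of its change in bond order. Placed on its path, the Z-alkene transition state is late.

Over on the other side, the E-alkene saddle point has lengths of 2.13 Å for C5-C3 and 2.11 Å for C9-C3 at the E-alkene transition state. C5-C3 has made 59% of its change in bond order, and C9-C3 has made 58% of its change in bond order. C5-C3 and C9-C3 are about equally far along at the E-alkene transition state, and the E-alkene transition state is central.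

With both saddle points described, the comparison of the paths comes next: the E-alkene path is favoured over the Z-alkene path, of the paths computed. In numbers, the barrier in electronic energy above the reactant at its lowest located minimum at ωB97M-V/def2-TZVP//B3LYP-D3(BJ)/def2-SVP in the gas phase of the E-alkene path lies 4.9 kcal/mol below that of the Z-alkene path. A second look at the same pair: the barrier in electronic energy above the reactant at its lowest located minimum at B3LYP-D3(BJ)/def2-SVP in the gas phase on the Z-alkene path, 57.7 kcal/mol, is higher than that on the E-alkene path, 53.1 kcal/mol. Then the product side of the step: the reaction energy in electronic energy between the separate, relaxed molecules of the two sides at ωB97M-V/def2-TZVP//B3LYP-D3(BJ)/def2-SVP in the gas phase on the Z-alkene path, 25.7 kcal/mol, and that on the E-alkene path, 25.2 kcal/mol, are about the same.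

Where do the two saddle points differ? For the bond to C9, the share of its change in bond order that C9-C3 has made at the Z-alkene transition state, 56%, and that at the E-alkene transition state, 58%, are about the same. For the bond to C5, C5-C3 at the Z-alkene transition state, 2.23 Å, is longer than that bond at the E-alkene transition state, 2.13 Å. And the C5-C3 distance at the transition state: does it go along with the barrier here?

In this pair the lower barrier in electronic energy above the reactant at its lowest located minimum at ωB97M-V/def2-TZVP//B3LYP-D3(BJ)/def2-SVP in the gas phase goes with the shorter C5-C3 distance at the transition state.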